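The bonds to be made and broken in `CCC[C:9][N:8](C)C.C[SiH3:2]>>CCC[C@H:9]([N:8](C)C)[SiH2:2]C` go by their labels: C9-Si2 and C9-H2 are new on the product side, and Si2-H2 is gone. As drawn, from left to right, this step is an insertion of a singlet carbene into the Si-H bond of a hydrosilane. The left side holds two molecules. The carbene `CCC[C:9][N:8](C)C` has its reacting carbon at C9, a divalent carbon that bears no hydrogen. That carbon carries a propyl chain, and its other bond runs to N8, the nitrogen of a dimethylamino group. The hydrosilane `C[SiH3:2]` has a methyl group on Si2 and three hydrogens, of which H2 is the one that reacts. The right side holds one molecule, `CCC[C@@H:9]([SiH2:2]C)[N:8](C)C`. Both new bonds end at C9, which receives the two atoms that were bonded to each other in the silane. C9 has two bonds as drawn on the left and four on the right. With four different groups on it, C9 is a stereocentre in the product, and the drawing gives it one defined configuration. The class is one in which two molecules become one; the two reaction energies told here are taken between the separate, relaxed molecules of the two sides, as the product side's energy less the reactant side's; energies, geometries and harmonic frequencies alike come from B3LYP-D3(BJ)/def2-SVP, gas phase. This step's reaction energy: -54.1 kcal/mol in electronic energy, -49.3 kcal/mol with zero-point energy; the correction is +4.8 kcal/mol. Every vibration keeps some energy even at absolute zero, its zero-point energy; two molecules end as one, so free motion has turned into further vibrations, and the product side holds more zero-point energy. Over all 22,029 computed steps in which two molecules become one, whatever their class, none larger than 28 non-hydrogen atoms, the corrections centre on a median of +4.5 kcal/mol, with four in five between +3.4 kcal/mol and +5.6 kcal/mol; for a step whose class is not counted, that gives: electronic reaction energy plus 4.5 kcal/mol, margin 1.1 kcal/mol. That margin comes from the classes counted, most of them cycloadditions, and holds less often outside them. In this class by itself 39 steps are counted: a median correction of +5.0 kcal/mol, with four in five from +4.4 kcal/mol to +5.6 kcal/mol; this step lies inside that range. Knowing the class sharpens the estimate: add 5.0 kcal/mol to the electronic reaction energy of a further step to reach the one with zero-point energy, margin 0.6 kcal/mol, as far as that range reaches from the median; neither margin says how accurate a reaction energy is at this level: each measures the spread of the correction. For this step the coarser estimate is -49.6 kcal/mol, the computed value -49.3 kcal/mol: 0.3 kcal/mol away, inside the coarser rule's margin of 1.1 kcal/mol. By the class's rule the estimate is -54.1 kcal/mol plus 5.0 kcal/mol, or -49.1 kcal/mol: a gap of 0.2 kcal/mol to the computed -49.3 kcal/mol, inside that rule's margin of 0.6 kcal/mol; the nearer estimate is the class's.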